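The drawing: `Cc1cn(/C=C/[C@H](O)[C@H](CO)[OH:1])c(=O)[nH]c1=O.CC(C)[C:5](=O)[n+:2]1ccc(N2CCCC2)cc1.CC(=O)[O-:9]>>Cc1cn(/C=C/[C@H](O)[C@H](CO)[O:1][C:5](=O)C(C)C)c(=O)[nH]c1=O.CC(=O)[OH:9].c1c[n:2]ccc1N1CCCC1`. On the left stand the substrate, the isobutyryl pyrrolidinopyridinium and the acetate. The substrate has three hydroxyl groups, and the labelled one, O1-H1, stands on the carbon that bears the hydroxymethyl group. In the cation, the carbonyl carbon C5 of the isobutyryl group is bonded to the ring nitrogen N2, which carries the positive formal charge. A pyrrolidine ring stands on the pyridine ring, opposite N2. The acetate carries the negative charge, and O9 is its labelled oxygen. On the right, O1 is bonded to C5 in an ester group, O9 carries the former H1, and the pyridine is neutral. So O1-C5 and H1-O9 form, while C5-N2 and O1-H1 break.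

The change drawn is an acyl transfer from an acyl pyridinium ion to an alcohol, with a carboxylate taking the proton.

The forecaster saw the structures, the bonds that change, the method and what was asked, but no number. The forecaster pictured the reactants as a tight contact ion pair, with the acetate held next to the O1-H1 group and attracted to the cationic ring. The forecaster judged the cation a very good acyl donor, but it reasoned that the pyrrolidino group should temper that through the ring. It thought the isopropyl group beside C5 and the branched alcohol would add to the barrier. It reasoned that the ion pair would have to give up some of its stabilisation as charge spread onto the forming tetrahedral oxygen. The forecaster argued that the strong basicity of the acetate should assist the deprotonation a great deal. The forecaster weighed these factors and expected a barrier well below that of an uncatalysed alcohol attack.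

For the lengths, the forecaster reasoned that bonding of O1 to the cationic carbonyl should sharply increase the acidity of the alcohol. The forecaster inferred that at the saddle point O1-C5 should be fairly short and should stay longer than a finished tetrahedral bond. The forecaster expected the proton to be in flight and nearer O1, with O1-H1 stretched well beyond a normal hydroxyl length.

Both energies and geometries come from OrbMol v2 (a neural network potential). The potential was trained to match ωB97M-V with def2-TZVPD. A small network taught on like steps at the potential's target DFT level adjusted the electronic energies and left the geometries unchanged. The scale is gas-phase electronic energy, from the path's first minimum; at the start of the path the molecules form one complex.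

The step as drawn has an energy of reaction of -14.3 kcal/mol from the first minimum to the last, with the products together as one complex. For the climb the computation finds a barrier that comes to 11.6 kcal/mol, and the blind forecast of 12.0 kcal/mol for the barrier proved 0.4 kcal/mol too high. Just one starting conformer and arrangement of the partners was followed.

Now the geometry, with the ester bond in the product: the computed structure has O1-C5 measuring 1.35 Å at the end of the path. The saddle point shows O1-C5 at 1.97 Å in the transition state; the forecast of 1.70 Å for O1-C5 lay 0.27 Å too short.

On the side of the pyridine, the reactant has C5-N2 at 1.47 Å at the path's start, and the saddle point shows C5-N2 of length 1.53 Å at the saddle point. On the side of the acetate, the saddle point shows H1-O9 measuring 1.20 Å at the saddle point, and the product has H1-O9 at 0.98 Å at the path's product end.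

Bond orders are Wiberg values, taken from GFN2-xTB. The bonds at the acyl carbon carry O1-C5 with a bond order of 0.32 at the saddle and C5-N2 with a bond order of 0.83. The bonds at the proton carry H1-O9 with a bond order of 0.43 and O1-H1 with a bond order of 0.40.

That leaves the hydroxyl group, where the reactant has O1-H1 measuring 1.02 Å at the path's reactant end. The saddle point shows O1-H1 at 1.21 Å. The forecast of 1.20 Å for O1-H1 came out 0.01 Å too short. Zero-point energy is missing from the electronic energies, while a hydrogen moves in this step. A hydrogen bond that is not drawn joins a hydroxyl hydrogen that stays on its atom to an oxygen (two bonds from O9) at all three points. Not drawn is a hydrogen bond at the saddle point and at the end, from another hydroxyl hydrogen that stays on its atom to a carbonyl oxygen (one bond from C5). The path ends with the pyridine off the carbon, and a shallow adduct in between cannot be ruled out at the reference level.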